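We put the step on the board: `c1cc2c(cc1Oc1c(C(F)(F)F)cc(N(C(C(OCC)=O)=O)C[CH:6]=[CH2:8])[c:5]c1C(F)(F)F)c(c[nH]2)Oc1ccc(cc1)F>>FC(F)(c1c(c(cc2[c:5]1[CH2:8][CH:6]CN2C(=O)C(OCC)=O)C(F)(F)F)Oc1cc2c(Oc3ccc(cc3)F)c[nH]c2cc1)F`. C5 is the radical carbon of the ring that carries the nitrogen. On one side of C5 stands the ring carbon bearing that nitrogen, and on the other a ring carbon bearing a trifluoromethyl group. That ring also holds a second trifluoromethyl group and an aryl ether oxygen. The nitrogen bears the allyl group, whose methylene is joined to C6, and C6 is double-bonded to the terminal methylene C8. The other substituent on the nitrogen is a carbonyl group joined to the carbonyl of an ethyl ester. The change drawn is a closure of a six-membered ring by an aryl radical on an allyl group. C8-C5 forms, and C8-C6 falls to a single bond. In the product, C6 is the radical carbon.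

So we have two questions about the transition state. How far apart are C8 and C5 there, and how long is C8-C6? The computation finds C8-C5 of length 2.35 Å at the saddle point and C8-C6 at 1.34 Å at the saddle. Beside these we write C8-C6 at 1.33 Å at the path's start. Next on the board come C8-C6 at 1.49 Å at the path's end and C8-C5 at 1.51 Å at the path's product end.

Now, how high does the barrier lie, and where does the step finish? For the energies, the zero is the reactant-side minimum, with gas-phase electronic energy. OrbMol v2 (a neural network potential) provided both geometries and energies. The ring closure needs a 1.8 kcal/mol barrier. It comes with a reaction energy of -38.5 kcal/mol from one end of the path to the other. The path was traced from one starting conformer. The potential aims to copy ωB97M-V/def2-TZVPD.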